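`C[C:8]1=[CH:1][CH:10]=[C:3](c2ccccc2Cl)[CH2:4][S:5](=O)(=O)[CH2:2]1`

S5 bears two oxygens, each drawn with a double bond, and has two methylene neighbours, C2 and C4. Past C2 stands C8, which carries a methyl group; past C4 stands C3, which carries an ortho-chlorophenyl group. Each methylene carbon bears two hydrogens and is bonded to two ring neighbours. The reaction as drawn is `C[C:8]1=[CH:1][CH:10]=[C:3](c2ccccc2Cl)[CH2:4][S:5](=O)(=O)[CH2:2]1>>C[C:8](/[CH:1]=[CH:10]\[C:3](c1ccccc1Cl)=[CH2:4])=[CH2:2].O=[S:5]=O`. The step drawn here, read from left to right, is a cheletropic loss of sulfur dioxide from a 2,7-dihydrothiepine 1,1-dioxide to a hexa-1,3,5-triene whose middle double bond is cis along the chain. The ring of the reactant, `C[C:8]1=[CH:1][CH:10]=[C:3](c2ccccc2Cl)[CH2:4][S:5](=O)(=O)[CH2:2]1`, has seven atoms: six carbons and one sulfur. Its carbon stretch runs from C2 through C8, C1, C10 and C3 to C4, with double bonds drawn at C1-C8 and C3-C10 and a single bond drawn at C10-C1 between them; C1 and C10 each bear one hydrogen. Two bonds break, C4-S5 and C2-S5, and S5 departs with its two oxygens as `O=S=O`. C4-C3 rises to a double bond, C8-C2 rises to a double bond and C10-C1 rises to a double bond, while C1-C8 drops to a single bond and C3-C10 drops to a single bond. The organic product, `[CH2:2]=[C:8](C)/[CH:1]=[CH:10]\[C:3](=[CH2:4])c1ccccc1Cl`, is an open chain with C2 and C4 as its two methylene ends. Gas phase, electronic energies, barriers from the reactant at its lowest located minimum; the geometries come from B3LYP-D3(BJ)/def2-SVP. This step's barrier is 20.1 kcal/mol at B3LYP-D3(BJ)/def2-SVP and 37.8 kcal/mol at ωB97M-V/def2-TZVP: it moves by +17.7 kcal/mol. The 109 steps of its class computed alike show +16.9 kcal/mol in the median for that change, eight of ten between +16.1 kcal/mol and +17.3 kcal/mol: this step lies over the upper end of that span. For a next step of this class computed alike, add the class's median to its barrier at B3LYP-D3(BJ)/def2-SVP and allow 0.8 kcal/mol either way for the barrier at ωB97M-V/def2-TZVP: of the steps counted, eight of ten or more bear that out. Taken as it is, this step's barrier at B3LYP-D3(BJ)/def2-SVP misses the one at ωB97M-V/def2-TZVP by 17.7 kcal/mol; with the median added it reads 37.0 kcal/mol and misses by 0.8 kcal/mol: within the allowance; that allowance is the span's longer side from the median: a step can lie beyond the end nearer the median and within the allowance. This step is itself among the 109 steps counted.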